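Which groups sit at the reacting atoms? The step as drawn is `c1ccccc1-c1n(c(=O)c([c:1]n1)N(C(=O)OCc1ccccc1)C[CH:2]=[CH2:4])C/C=C(\CO)C(=O)OC>>[CH:2]1[CH2:4][c:1]2nc(n(c(c2N(C1)C(=O)OCc1ccccc1)=O)C/C=C(\CO)C(OC)=O)-c1ccccc1`. C1 is a ring carbon without hydrogen, bonded on one side to a ring nitrogen and on the other to the ring carbon that bears the carbamate nitrogen. That nitrogen also carries the allyl group, whose inner alkene carbon is C2 and whose terminal carbon is C4. What has to change? C4-C1 forms and C4-C2 falls to a single bond, and the product has its radical centre on C2, inside the new ring. What happens here is an attack of an aryl radical on an allyl group that makes a six-membered ring.

What could one expect before any calculation? The forecaster reasoned that an in-plane radical at C1 would be very reactive. It argued that trading a pi bond for a carbon-carbon sigma bond should make the step strongly exothermic, so the transition state should come early, with a long forming bond. It expected the intrinsic barrier of this addition to be small. It thought the short tether and the folding of the allyl arm would add to that. The forecaster assumed that freezing a few rotors would cost a further penalty in free energy.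

Those are arguments, so what do the geometries say? How far apart are the two carbons at the transition state? The calculation gives C4-C1 of length 2.27 Å in the transition structure. The forecast of 2.31 Å for C4-C1 came out 0.04 Å too long. And the alkene bond? The transition state shows C4-C2 of length 1.35 Å in the transition state, and the reactant shows C4-C2 of length 1.32 Å at the start of the path. The product has a C4-C1 separation of 1.50 Å at the path's product end and C4-C2 measuring 1.49 Å at the path's product end.

How high is the barrier? For that question, the scale is gas-phase free energy (low modes treated after Grimme, 1 atm and 298 K), from the path's first minimum. Geometries and energies rest on OrbMol v2 (a neural network potential). The calculation yields a 7.6 kcal/mol barrier. The blind guess of 9.0 kcal/mol for the barrier proved 1.4 kcal/mol too high. Where does the step come out? Its balance is a -34.4 kcal/mol reaction energy, from the first minimum to the last. The barrier rests on one starting conformer. The potential aims to copy ωB97M-V with def2-TZVPD.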